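Four bonds have to be made or broken in `[BH3-:5][NH3+:3].Fc1cccc([N:9]=[CH2:8])c1>>[BH2:5][NH2:3].Fc1cccc([NH:9][CH3:8])c1`: H3-N9 and H5-C8 are new, while H3-N3 and B5-H5 are lost. As drawn, from left to right, this step is a transfer of two hydrogens from an amine borane to an imine.

The amine borane `[BH3-:5][NH3+:3]` has two heavy atoms, N3 and B5, joined by one bond. N3 carries three hydrogens, H3 among them, and a formal positive charge. B5 carries three hydrogens, H5 among them, and a formal negative charge. The two hydrogens that move therefore stand on adjacent atoms, one on nitrogen and one on boron.

The imine `[CH2:8]=[N:9]c1cccc(F)c1` has its double bond between C8 and N9. C8 is a methylene end: it carries two hydrogens and no other group. N9 carries no hydrogen, and its other substituent is a six-membered benzene ring, attached through a ring carbon. That ring bears a fluorine meta to N9, so one ring carbon stands between the carbon holding the fluorine and the carbon holding N9. The fluorine stands on neither reacting atom. Of the four reacting heavy atoms, N9 alone bears a substituent beyond hydrogen and its bonded partner.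

Now the atoms can be followed across. H3-N3 breaks and H3-N9 forms; B5-H5 breaks and H5-C8 forms. Each of the two hydrogens thus crosses from the amine borane to the imine, the one from nitrogen going to nitrogen and the one from boron going to carbon. In the same step C8-N9 drops to a single bond. Two bonds form and two break, and no bond between heavy atoms is lost or made: B5 stays joined to N3, and C8 stays joined to N9.

One product is `[CH3:8][NH:9]c1cccc(F)c1`. Its N9 bears the former H3, the fluorinated ring and C8, and C8 is now a methyl group whose third hydrogen is the former H5. The other product is `[BH2:5][NH2:3]`, in which N3 and B5 keep two hydrogens each and carry no formal charge. B5-N3 is drawn as a single bond on both sides of the arrow.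

Energies are electronic, at B3LYP-D3(BJ)/def2-SVP in the gas phase, counted from the complex of the two partners; how far a bond has come means the share made of its change in Wiberg bond order between the path's two ends. 12.9 kcal/mol is the barrier, -29.8 kcal/mol the reaction energy. At the saddle point H3-N9 measures 1.46 Å (bond order 0.30), H5-C8 measures 1.40 Å (bond order 0.43), H3-N3 measures 1.16 Å (bond order 0.60) and B5-H5 measures 1.39 Å (bond order 0.51). The 57 steps of its class, computed alike, have a median of 38% for how far the four forming and breaking bonds have come at the saddle point, and eight of ten lie between 36% and 41%; here it is 36% on the mean: this step lies at the lower edge of that span, within a point of its end. These steps split at their median reaction energy, -19.8 kcal/mol: the more downhill half has its saddle points at a median of 39%, the other half at 38%: within a point of each other: in this class the two halves do not part; this step is of the more downhill half. Three classes, computed alike and ordered by their median reaction energies, each with that median and, behind it, the median of how far the bonds have come at its saddle points: 141 steps of the kind an addition of a singlet carbene to an alkyne (a cyclopropene forms): -64.2 kcal/mol, 26%; this step's own class, 57 steps: -19.8 kcal/mol, 38%; 72 steps of the kind a [2,3]-sigmatropic rearrangement of a propargylic sulfenate to an allenyl sulfoxide: +4.1 kcal/mol, 50%. Within 3 points of the median of this step's class: there lie eight of ten or more of its steps, and so much a next step of the class has to allow for. At the more reliable ωB97M-V/def2-TZVP the median reaction energy for the [2,3]-sigmatropic rearrangement of a propargylic sulfenate to an allenyl sulfoxide would be about -4 kcal/mol in place of +4.1 kcal/mol, so over half of the steps counted for it are downhill, not uphill.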